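Groups at the reacting atoms first, as drawn in `[NH:8]=[NH+:5][NH-:3].COC(=O)[CH:2]=[CH2:1]>>COC(=O)[C@@H:2]1[NH:3][NH:5][NH:8][CH2:1]1`: the methyl ester group sits on C2, C1 is a bare methylene end, and each of N3, N5 and N8 carries one hydrogen. The step drawn here, read from left to right, is a 1,3-dipolar cycloaddition of an azimine to an alkene. The azimine `[NH:8]=[NH+:5][NH-:3]` is an open chain of three nitrogens with N5 in the middle, a double bond from N5 to N8, the formal plus charge on N5 and the formal minus charge on N3. The alkene `[CH2:1]=[CH:2]C(=O)OC` is methyl acrylate. Two bonds form: N8-C1 and N3-C2. N8-N5 drops to a single bond, and C1-C2 drops to a single bond. The product `COC(=O)[C@H:2]1[CH2:1][NH:8][NH:5][NH:3]1` is a saturated five-membered ring, running C1, C2, N3, N5, N8, with no formal charges, and C2 is drawn as a stereocentre. The transition state in the calculation is endo, with the ester carbonyl group s-cis to the C1-C2 double bond. All barriers rest on electronic energies from B3LYP-D3(BJ)/def2-SVP; no structure was relaxed in a solvent model: each such model acts on the gas-phase geometries as they are; every barrier is taken from the separated molecules. The barrier of this step is 4.7 kcal/mol in a conductor-like polarizable continuum model of acetonitrile, 3.4 kcal/mol in the SMD (solvation model based on density) continuum model of acetonitrile: a change of -1.3 kcal/mol. In the class as counted, 224 steps, the median shift of the barrier is -0.7 kcal/mol; eight of ten lie between -1.2 kcal/mol and -0.3 kcal/mol; this step is one of the counted; it lies below that span. With a further step of the class in view, its barrier in the conductor-like model of acetonitrile less 0.7 kcal/mol stands for the one in the SMD model of acetonitrile, the margin being 0.5 kcal/mol, the span's greatest distance from the median; such a margin leaves each model's own error aside; with 0.5 kcal/mol of margin on 0.7 kcal/mol, eight cases of ten share the sign of the shift, while its size runs from -1.2 kcal/mol to -0.3 kcal/mol. Carried out on this step, the rule gives 4.7 kcal/mol less 0.7 kcal/mol, that is 4.0 kcal/mol; the calculation in the SMD model of acetonitrile gives 3.4 kcal/mol, a distance of 0.6 kcal/mol, outside the margin; without the 0.7 kcal/mol of the rule the gap is 1.3 kcal/mol.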